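Given `C/[N+:4]([CH2-:1])=[CH:8]/C#N.C1[CH:3]=[CH:9]1>>C[N:4]1[CH2:1][C@H:9]2C[C@H:3]2[C@@H:8]1C#N`, what becomes of C8-C3, C1-C9 and C3-C9? As drawn, from left to right, this step is a 1,3-dipolar cycloaddition of an azomethine ylide to an alkene. C8-C3 and C1-C9 are the two bonds to be made, and the double bond C3-C9 drops to a single bond. The double bond of the ylide is lost as well, and with it the formal charges, the positive one on N4 and the negative one on C1. The azomethine ylide is an open chain: N4 carries a methyl group and is bonded to C1, a methylene end, and to C8, which holds one hydrogen and the cyano group. The alkene is cyclopropene, a three-membered ring in which C3 and C9 each hold one hydrogen and share a methylene group. The product is a bicyclic amine: a five-membered ring of N4, C1, C9, C3 and C8 shares its C3-C9 edge with the three-membered ring. In it, C3, C8 and C9 are stereocentres. By reaction energy is meant the difference between the separate, relaxed molecules of the two sides; both levels are run on one set of geometries, from B3LYP-D3(BJ)/def2-SVP; the energies are electronic, in the gas phase. This step's reaction energy reads -86.5 kcal/mol at B3LYP-D3(BJ)/def2-SVP and -80.1 kcal/mol at B3LYP-D3(BJ)/def2-TZVP: a shift of +6.4 kcal/mol. Over 449 counted steps of this class, shifts run from +5.9 kcal/mol to +8.0 kcal/mol in eight cases of ten, with a median of +6.7 kcal/mol; this step, one of those counted, lies inside that span. As to a further step of the class, the class's rule gives that step's reaction energy at B3LYP-D3(BJ)/def2-TZVP as the one at B3LYP-D3(BJ)/def2-SVP plus 6.7 kcal/mol, give or take 1.3 kcal/mol, that span's farthest reach from its median; that margin is on the change of level alone. Worked on this step, -86.5 kcal/mol plus 6.7 kcal/mol makes -79.8 kcal/mol; at B3LYP-D3(BJ)/def2-TZVP the calculation gives -80.1 kcal/mol; the difference, 0.3 kcal/mol, is inside the margin. This step's reaction energy is better taken from ωB97M-V/def2-TZVP, which on the same geometries gives -92.6 kcal/mol.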